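Let us start with what is drawn. In `C[C:1](C)=[N+:8]=[N-:9]` the carbon C1 carries two methyl groups and is joined through N8 to the terminal nitrogen N9. In `C/[CH:3]=[CH:6]/C=O` the alkene carbon C3 bears a methyl group and C6 bears the aldehyde group. C1-C6 forms and N9-C3 forms, so a ring closes, and we arrive at `C[C:1]1(C)[N:8]=[N:9][C@@H:3](C)[C@@H:6]1C=O`. The ring in that molecule has five members and keeps a nitrogen-nitrogen double bond.

What would one say about the barrier with the structures alone? The forecaster reasoned that the two methyl groups make C1 the nucleophilic end of the diazo compound, and that the aldehyde makes the alkene a willing partner for it. It reasoned that C1 would pair best with the alkene carbon remote from the carbonyl, and that the pairing drawn here should therefore cost extra. The forecaster thought that the methyl groups near the reacting carbons would add to the climb. For the reaction energy the forecaster argued that trading pi bonds for two sigma bonds should release a good deal of energy.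

Now we need a convention: barriers are counted from the separated molecules; unless something else is named they are given in electronic energy, in the gas phase, at ωB97M-V/def2-TZVP//B3LYP-D3(BJ)/def2-SVP. On that footing the calculation gives a barrier of 8.3 kcal/mol in electronic energy above the separated molecules at ωB97M-V/def2-TZVP//B3LYP-D3(BJ)/def2-SVP in the gas phase. The blind forecast of 14.5 kcal/mol for the barrier in electronic energy above the separated molecules at ωB97M-V/def2-TZVP//B3LYP-D3(BJ)/def2-SVP in the gas phase came out 6.2 kcal/mol too high. As to the energy of the whole step, the blind forecast of -36.0 kcal/mol for the reaction energy in electronic energy between the separate, relaxed molecules of the two sides at ωB97M-V/def2-TZVP//B3LYP-D3(BJ)/def2-SVP in the gas phase came out 3.2 kcal/mol too high.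

The same saddle point carries other numbers too. Zero-point energy is the vibrational energy that a molecule keeps even in its lowest vibrational state. With it included we get a barrier of 10.1 kcal/mol in electronic energy with zero-point energy above the separated molecules at ωB97M-V/def2-TZVP//B3LYP-D3(BJ)/def2-SVP in the gas phase. The next kind on our board is a barrier of 9.1 kcal/mol in enthalpy above the separated molecules at ωB97M-V/def2-TZVP//B3LYP-D3(BJ)/def2-SVP in the gas phase. Then comes the free energy, and we write down a barrier of 23.2 kcal/mol in free energy (harmonic, 1 atm) above the separated molecules at ωB97M-V/def2-TZVP//B3LYP-D3(BJ)/def2-SVP in the gas phase. Treating the low modes differently, we find a barrier of 23.6 kcal/mol in free energy (low modes after Grimme, 1 atm) above the separated molecules at ωB97M-V/def2-TZVP//B3LYP-D3(BJ)/def2-SVP in the gas phase. Changing the standard state leaves us with a barrier of 21.7 kcal/mol in free energy (low modes after Grimme, 1 M) above the separated molecules at ωB97M-V/def2-TZVP//B3LYP-D3(BJ)/def2-SVP in the gas phase.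

The remaining question is where we start counting. The two partners form a complex on the way in, and from there the calculation finds a barrier of 15.0 kcal/mol in electronic energy above the complex of the two partners at ωB97M-V/def2-TZVP//B3LYP-D3(BJ)/def2-SVP in the gas phase.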